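On the left of `C1CC[CH:4]=[C:8]([CH:1]=[CH2:9])C1.CC(=O)[C:5]#[CH:6]>>CC(=O)[C:5]1=[CH:6][C@H:4]2CCCC[C:8]2=[CH:1][CH2:9]1`, the hydrocarbon carries a vinyl group, C1 and C9, on the ring carbon C8, and C4, the ring neighbour of C8 across the double bond, bears one hydrogen. On the ketone, an acetyl group sits on the alkyne carbon C5, and C6 at the alkyne's end bears one hydrogen.

As drawn, from left to right, this step is a Diels-Alder reaction with an alkyne as the dienophile. Turning an acyl group about its bond to the alkyne carbon can give more than one saddle point, and only one of them is given here, so its barrier is not shown to be the lowest; in a check of twelve reactions of ester and ketone alkynes (b3lyp-d3bj with def2-svp, three starts each, one group turned) two or three were found, the next about as high as the lowest on ten.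

The hydrocarbon is vinylcyclohexene, a six-membered ring with one double bond, C8-C4, and with the vinyl double bond, C9-C1, attached at C8. C9 is a terminal methylene carbon. The ketone is a methyl ketone whose alkyne, C5-C6, is a triple bond. On the right stands one bicyclic ketone, `CC(=O)[C:5]1=[CH:6][C@H:4]2CCCC[C:8]2=[CH:1][CH2:9]1`. Two bonds form, C9-C5 and C4-C6. C8-C4 drops to a single bond, and so does C9-C1, while C1-C8 rises to a double bond. C5-C6 is a double bond in the product. A new six-membered ring runs through C5, C6, C4, C8, C1 and C9, and it shares the C4-C8 edge with the original ring. C4 is a stereocentre, with C6 as a new neighbour, and C9 is a ring methylene next to C5.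

By reaction energy is meant the difference between the separate, relaxed molecules of the two sides; all energies are electronic energies in the gas phase; both levels are run on one set of geometries, from B3LYP-D3(BJ)/def2-SVP. This step's reaction energy reads -71.3 kcal/mol at B3LYP-D3(BJ)/def2-SVP and -63.1 kcal/mol at B3LYP-D3(BJ)/def2-TZVP, a shift of +8.2 kcal/mol. In this class, with 393 steps counted, the same change of level shifts the reaction energy by +7.1 kcal/mol in the median, by +5.3 kcal/mol to +9.3 kcal/mol in eight of ten; not among those counted, this step lies inside that span. On a further step of the class, the reaction energy at B3LYP-D3(BJ)/def2-TZVP is estimated as the one at B3LYP-D3(BJ)/def2-SVP plus 7.1 kcal/mol; 2.2 kcal/mol is the margin, that span's farthest reach from its median; the margin tells how well the one level can stand in for the other in this class, not how accurate either is. For this step the rule yields -71.3 kcal/mol plus 7.1 kcal/mol, that is -64.2 kcal/mol, against -63.1 kcal/mol at B3LYP-D3(BJ)/def2-TZVP; the two values lie 1.1 kcal/mol apart, inside the margin; if the 7.1 kcal/mol is left out, the gap comes to 8.2 kcal/mol.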